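State, for the step `CCOC(=O)[C:8]1=[C:9](C(C)(C)C)[O:3][C:2](=[O:1])[C:4]1=[O:7]>>CCOC(=O)[C:8]([C:9](C(C)(C)C)=[O:3])=[C:4]=[O:7].[C-:2]#[O+:1]`, where the transition state lies and how high the barrier is, following the bonds from the reactant end to the product end.

Two bonds have to break, O3-C2 and C2-C4, and the drawing marks none that forms. C2 leaves the ring with O1 attached, and that pair is the carbon monoxide `[C-]#[O+]`. The remaining atoms stay in one piece as `CCOC(=O)C(=C=O)C(=O)C(C)(C)C`.

The step drawn here, read from left to right, is a loss of carbon monoxide from a furan-2,3-dione to an alpha-oxoketene.

The reactant `CCOC(=O)[C:8]1=[C:9](C(C)(C)C)[O:3][C:2](=[O:1])[C:4]1=[O:7]` contains a five-membered ring. Read round that ring, the atoms run C8, C9, O3, C2, C4 and back to C8. C8 carries the ethyl ester group, C9 carries the tert-butyl group, and C8-C9 is the one carbon-carbon double bond of the ring. C2 and C4 are neighbouring carbonyl carbons, with O1 on C2 and O7 on C4. O3 joins C9 to C2.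

The drawn structures also demand changes among the atoms that stay behind. O3-C9 rises to a double bond, and C9 becomes a ketone carbon. C8-C9 drops to a single bond. C4-C8 rises to a double bond, and C8, C4 and O7 make up the ketene unit. C2-O1 is drawn as a triple bond in `[C-]#[O+]`. The ethyl ester and tert-butyl groups appear unchanged on both sides of the drawing.

Two conventions apply from here on. Unless something else is named, an energy here is an electronic energy at B3LYP-D3(BJ)/def2-SVP in the gas phase, and a barrier is counted from the minimum at the reactant end of the path. By bond order is meant the Wiberg bond order in the IAO basis, by charge the IAO charge.

The atoms to watch along the path are C2, the atom shared by both breaking bonds, and its neighbours O3 and C4. 26% into the stretch of the path in which the bonds change, the electronic energy at B3LYP-D3(BJ)/def2-SVP in the gas phase stands at 24.4 kcal/mol above the minimum at the reactant end of the path; O3-C2 is 1.82 Å long (bond order 0.48), C2-C4 is 1.81 Å long (0.65).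

Where does the transition state lie? The transition state lies at 51% of the stretch of the path in which the bonds change.

How high does it stand? The calculation gives a barrier in electronic energy above the minimum at the reactant end of the path at B3LYP-D3(BJ)/def2-SVP in the gas phase that comes to 31.3 kcal/mol. Beside it stands a barrier in electronic energy above the minimum at the reactant end of the path at ωB97M-V/def2-TZVP//B3LYP-D3(BJ)/def2-SVP in the gas phase that comes to 30.3 kcal/mol.

How far have the bond changes come at that saddle point? Judged by how far the bond changes have come at the transition state, 70% on average (under 40% early, over 60% late), the transition state is late; the per cent of the stretch says where it lies on the way, which is another measure. Along the path the bonds change in one stage.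

Beyond the saddle point, the atoms to read once more are C2, O3 and C4. 74% into the stretch of the path in which the bonds change, the electronic energy at B3LYP-D3(BJ)/def2-SVP in the gas phase stands at 29.4 kcal/mol above the minimum at the reactant end of the path; O3-C2 is 2.28 Å long (bond order 0.12), C2-C4 is 2.41 Å long (0.13). The point at 74% of that stretch is not the path's end: its energy stands 13.5 kcal/mol above the minimum at the product end of the path. The step carries a reaction energy of 15.9 kcal/mol in electronic energy between the minima at the two ends of the path at B3LYP-D3(BJ)/def2-SVP in the gas phase.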